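In `CO/[CH:9]=[CH:5]/[CH2:3][B:8](OC)OC.FC[CH:1]=[O:7]>>CO[C@H:9]([CH:5]=[CH2:3])[C@H:1](CF)[O:7][B:8](OC)OC`, a methoxy group sits on the alkene carbon C9, and the other alkene carbon, C5, carries the methylene carbon C3, which bears the boron atom B8 with its two methoxy groups. The partner is fluoroacetaldehyde, whose carbonyl carbon C1 holds one hydrogen and a fluoromethyl group, and whose carbonyl oxygen is O7. The step drawn here, read from left to right, is an allylboration of an aldehyde. C9-C1 forms, joining the methoxy-bearing alkene carbon to the carbonyl carbon; B8-O7 also forms, and C3-B8 breaks. In the carbon chain of the boron compound, C9-C5 drops to a single bond and C5-C3 rises to a double bond, which leaves C3 as the methylene end of a vinyl group on C9. O7-C1 drops to a single bond, and O7 is then bonded to both C1 and B8. The product has C9 and C1 as adjacent stereocentres, C9 bearing the methoxy group and C1 the fluoromethyl group. At the saddle point the reacting atoms form a ring of six atoms with a boat shape. The structures are the gas-phase ones throughout, and a solvent model is laid on them in single-point calculations; all barriers rest on electronic energies from B3LYP-D3(BJ)/def2-SVP; as its zero a barrier has the separated molecules. For this step a barrier of 4.6 kcal/mol in the gas phase stands beside one of 5.8 kcal/mol in a conductor-like polarizable continuum model of toluene; the shift with the change of medium is +1.2 kcal/mol. With 56 steps of this class counted, the shift of the barrier has +0.7 kcal/mol as its median and +0.4 kcal/mol to +1.3 kcal/mol as the span of eight in ten; this step, itself counted, lies within that span. Where a further step of this class comes in, add 0.7 kcal/mol to its barrier in the gas phase to estimate the one in the conductor-like model of toluene, in most cases within 0.6 kcal/mol, the span's greatest distance from the median; the margin speaks of the shift alone and leaves open whether the continuum model is right; more than half of the median shift is margin here (0.6 kcal/mol of 0.7 kcal/mol): the direction carries to a further step, the size much less so. Worked through for this step, 4.6 kcal/mol plus 0.7 kcal/mol equals 5.3 kcal/mol, and the calculation in the conductor-like model of toluene has 5.8 kcal/mol, a distance of 0.5 kcal/mol, inside the margin; without the 0.7 kcal/mol of the rule the gap is 1.2 kcal/mol.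

How often such an estimate holds was counted on some computed cases of the class; for further cases it may hold less often.

With the geometries unchanged, a better level, ωB97M-V/def2-TZVP, gives this step a gas-phase barrier of 14.1 kcal/mol.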